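`Fc1ccccc1[C@@H:5]1[CH:7]=[CH:4][CH2:1]1`

Groups first: the only substituent on the four-membered ring is an aryl group on C5, a benzene ring with fluorine ortho to the point of attachment, as drawn in `Fc1ccccc1[C@@H:5]1[CH:7]=[CH:4][CH2:1]1>>Fc1ccccc1/[CH:5]=[CH:7]\[CH:4]=[CH2:1]`. As drawn, from left to right, this step is an electrocyclic ring opening of a cyclobutene.

Reactant for my notes: `Fc1ccccc1[C@@H:5]1[CH:7]=[CH:4][CH2:1]1`. The ring is made of four carbons, C5, C7, C4 and C1. C5 is a stereocentre and bears one hydrogen and the aryl group, and it is bonded to C7 and C1 inside the ring. C7 and C4 are the two alkene carbons of the ring, joined by its double bond, and each holds one hydrogen. C1 is the methylene end of the ring, with two hydrogens, bonded to C4 and C5. The fluorine is on the aryl ring, on the carbon next to the one attached to C5, and stays outside the set of reacting atoms.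

All four bond changes lie within those four ring carbons. C5-C1 breaks, and the ring is gone. C5-C7 rises to a double bond. C4-C1 rises to a double bond. C7-C4 drops to a single bond. The result is `[CH2:1]=[CH:4]/[CH:7]=[CH:5]\c1ccccc1F`, an open-chain diene and an isomer of the reactant. No hydrogen changes its carbon. C5 now bears the aryl group and its hydrogen on a double bond and is a stereocentre no longer, C1 is a terminal methylene, and the aryl group and C4 stand cis across C5-C7 as drawn.

On geometries from B3LYP-D3(BJ)/def2-SVP throughout: electronic energies in the gas phase, with barriers from the reactant at its lowest located minimum. This step's barrier reads 35.4 kcal/mol at B3LYP-D3(BJ)/def2-SVP and 39.4 kcal/mol at ωB97M-V/def2-TZVP, a move by +4.0 kcal/mol. That move has a median of +3.4 kcal/mol in its class (208 steps computed alike) and runs from +1.7 kcal/mol to +4.7 kcal/mol in eight of ten: this step lies inside that span. A next step of this class computed alike: its barrier at B3LYP-D3(BJ)/def2-SVP plus the class's median, give or take 1.7 kcal/mol, is what to expect at ωB97M-V/def2-TZVP: it held in eight of ten or more of these steps. Held against this step: the sum, 38.8 kcal/mol, lies 0.6 kcal/mol from the barrier at ωB97M-V/def2-TZVP, 39.4 kcal/mol: inside the allowance.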